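`N#CC[C:9](CC#N)=[S+:8][O-:3].c1coc([C:4]#[CH:2])n1>>N#CC[C:9]1(CC#N)[S:8][O:3][C:4](c2ncco2)=[CH:2]1`

`C[C:9](C)=[S+:8][O-:3].c1coc([C:4]#[CH:2])n1>>C[C:9]1(C)[S:8][O:3][C:4](c2ncco2)=[CH:2]1`

As drawn, from left to right, either reaction is a 1,3-dipolar cycloaddition of a sulfine (a thiocarbonyl oxide) to an alkyne.

The cyanomethyl member and the methyl member share their alkyne: an oxazole ring that carries an ethynyl group on the ring carbon lying between its oxygen and its nitrogen. C4 is the alkyne carbon attached to that ring, and C2 is the terminal alkyne carbon, which carries one hydrogen. The two members also share the reacting core of the sulfine, the chain of C9, S8 and O3, drawn with a double bond between C9 and S8, a formal positive charge on S8 and a formal negative charge on O3. In each member, C9-C2 and O3-C4 are the two new bonds, and no bond is drawn as breaking. C9-S8 drops to a single bond, and C2-C4 drops to a double bond. The one change from member to member lies on C9, the sulfine carbon. In the methyl member, C9 carries two methyl groups; in the cyanomethyl member, it carries two cyanomethyl groups, each a methylene joined to a cyano group. These groups stand directly on an atom that forms a new bond. Each product is a ring of five atoms, C9, S8, O3, C4 and C2, with no formal charge. In it, C4 bears the oxazole ring and C9 bears its pair of groups.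

Both levels are asked on one set of geometries, optimised at B3LYP-D3(BJ)/def2-SVP; which barrier is the lower is said only for gaps over 1.0 kcal/mol; the numbers compared are electronic energies in the gas phase; both members' barriers are counted from the separated molecules.

At M06-2X/def2-TZVP the barrier is 21.1 kcal/mol for the cyanomethyl member and 23.2 kcal/mol for the methyl member, a gap of 2.1 kcal/mol with the cyanomethyl member as the lower.

At ωB97M-V/def2-TZVP, the cyanomethyl member has a barrier of 21.2 kcal/mol and the methyl member one of 23.3 kcal/mol, a gap of 2.1 kcal/mol with the cyanomethyl member as the lower.

Going from M06-2X/def2-TZVP to ωB97M-V/def2-TZVP, the barrier of the cyanomethyl member moves by +0.1 kcal/mol, that of the methyl member by +0.1 kcal/mol; the gap, the methyl member's barrier less the cyanomethyl member's, stays at +2.1 kcal/mol: no move, to the tenth.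

Taking the counted pairs of the class together, 566 pairs of 461 reactions, a gap moves by 0.2 kcal/mol in the median where a barrier moves by 0.6 kcal/mol (sizes alone), and by 0.5 kcal/mol or less in eight pairs of ten; where the gap is called at M06-2X/def2-TZVP, in 259 pairs, the order holds at ωB97M-V/def2-TZVP in 251, turns in none and is too close to call in 8; this pair is one of those counted.

Where a further pair of the class comes in, the gap at M06-2X/def2-TZVP carries over to ωB97M-V/def2-TZVP as it is, within 0.5 kcal/mol in eight cases of ten; against a gap's 0.2 kcal/mol, a barrier's own median move is 0.6 kcal/mol: twice as much or more; how true either level is lies outside these numbers.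

Worked on this pair: a move of 0.0 kcal/mol, within the 0.5 kcal/mol that eight of ten keep; and the order stands: the lower barrier is the cyanomethyl member's at M06-2X/def2-TZVP and at ωB97M-V/def2-TZVP.

How often such an estimate holds was counted on some computed cases of the class; for further cases it may hold less often.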